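Two molecules, the azide `N#CC[N:7]=[N+:6]=[N-:3]` and the alkene `[CH2:8]=[CH:1]C1CC1`, can meet in two ways, and what differs is which end of the alkene goes to which end of the azide. In the azide, N7 carries the cyanomethyl group, N6 stands in the middle, and N3 is the terminal nitrogen. In the alkene, C1 carries the cyclopropyl ring and C8 is the methylene end.

One path puts the substituted carbon on the substituted nitrogen: `N#CC[N:7]=[N+:6]=[N-:3].C1CC1[CH:1]=[CH2:8]>>N#CC[N:7]1[N:6]=[N:3][CH2:8][C@H:1]1C1CC1`. Here N7-C1 and N3-C8 form, and the product is `N#CCN1N=NC[C@H]1C1CC1`. The other path puts the substituted carbon on the terminal nitrogen: `N#CC[N:7]=[N+:6]=[N-:3].C1CC1[CH:1]=[CH2:8]>>N#CC[N:7]1[N:6]=[N:3][C@@H:1](C2CC2)[CH2:8]1`. Here N7-C8 and N3-C1 form, and the product is `N#CCN1C[C@H](C2CC2)N=N1`.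

Each product holds a five-membered ring built from N7, N6, N3, C1 and C8, with the cyclopropyl ring on C1 and the cyanomethyl group on N7. The two products differ in the neighbour of C1: N7 in one, N3 in the other. On both paths two new bonds form, N7-N6 drops to a single bond, and C1-C8 drops to a single bond as well.

That leaves a few open questions. How close have the new bonds come at each transition state? How far has each one come in bond order? What barrier does each path have from the shared starting point, and which path has the lower one?

One note on the yardstick for bond change: the bond orders are of Wiberg's kind, in the IAO basis, at B3LYP-D3(BJ)/def2-SVP.

Take the path that joins C1 to N7. Its transition state holds the reacting atoms in a ring of five atoms: N7, N6, N3, C8 and C1. Of the two new bonds here, N3-C8 at the transition state of the substituted carbon at substituted nitrogen path, 2.10 Å, is shorter than N7-C1, 2.24 Å. How far have these two bonds come? N7-C1 stands at 29% of its change in bond order at the transition state of the substituted carbon at substituted nitrogen path, and N3-C8 stands at 39% of its change in bond order.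

Now the path that joins C1 to N3. Its transition state also holds a ring of five atoms, with the same atoms in it, C8 paired with N7 and C1 paired with N3. Of its two new bonds, N3-C1 at the transition state of the substituted carbon at terminal nitrogen path, 2.19 Å, is longer than N7-C8, 2.15 Å. What of their bond orders? N7-C8 stands at 34% of its change in bond order at the transition state of the substituted carbon at terminal nitrogen path, and N3-C1 stands at 34% of its change in bond order.

These are the two structures to compare, and energies come next: barriers are counted from the separated molecules; unless something else is named they are given in electronic energy, in the gas phase, at ωB97M-V/def2-TZVP//B3LYP-D3(BJ)/def2-SVP. With the two transition states set side by side, from the substituted carbon at terminal nitrogen path to the substituted carbon at substituted nitrogen path the barrier in electronic energy above the separated molecules at ωB97M-V/def2-TZVP//B3LYP-D3(BJ)/def2-SVP in the gas phase goes down by 2.4 kcal/mol, from 19.3 kcal/mol to 16.9 kcal/mol. As the verdict of this comparison, the substituted carbon at substituted nitrogen path is favoured over the substituted carbon at terminal nitrogen path, of the paths computed.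

Where does each transition state stand along its own path? The transition state is early in both paths.

And the two products, which differ in the neighbour of C1? The reaction energy in electronic energy between the separate, relaxed molecules of the two sides at ωB97M-V/def2-TZVP//B3LYP-D3(BJ)/def2-SVP in the gas phase on the substituted carbon at substituted nitrogen path, -35.2 kcal/mol, is lower than that on the substituted carbon at terminal nitrogen path, -34.1 kcal/mol.

One more comparison of the two barriers stays to be made, from the same pair of structures. The barrier in electronic energy above the separated molecules at B3LYP-D3(BJ)/def2-SVP in the gas phase on the substituted carbon at terminal nitrogen path, 13.3 kcal/mol, is higher than that on the substituted carbon at substituted nitrogen path, 10.5 kcal/mol.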